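`C[c:8]1[n:6][n:7][cH:4][n:3][n:1]1.C1CC1[CH:11]=[CH2:5]>>C[C@@:8]12[N:6]=[N:7][C@@H:4]([N:3]=[N:1]1)[CH2:5][C@H:11]2C1CC1`

`C[c:8]1[n:6][n:7][cH:4][n:3][n:1]1.CCC[CH:11]=[CH2:5]>>CCC[C@@H:11]1[C@:8]2(C)[N:6]=[N:7][C@@H:4]([N:3]=[N:1]2)[CH2:5]1`

Each of the two reactions drawn here, read from left to right, is a Diels-Alder reaction of an azine with an alkene or allene.

One change separates the two structures: the group on C11 is a cyclopropyl group in the cyclopropyl member and a straight propyl chain in the propyl member. C11 is itself a reacting atom: it gains a bond, and the group sits directly on it. The rest of the drawing is common to both members. The azine is the same molecule in each, a methyltetrazine: a six-membered ring of four nitrogens and two carbons. C8 carries the methyl group and C4 a hydrogen, with two nitrogens between them on each side of the ring. The alkene has a terminal double bond, C11-C5, and C5 is a bare methylene end. Two bonds form, C8-C11 and C4-C5, and no bond is drawn as breaking. C11-C5 drops to a single bond. In the azine ring, C8-N1, C8-N6, N3-C4 and N7-C4 each drop to a single bond, and N1-N3 and N6-N7 each rise to a double bond. Each product is a bicycle with C8 and C4 as bridgeheads, joined by three two-atom bridges: N1-N3, N6-N7 and C11-C5. The methyl group stays on C8, and the varied group stays on C11.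

A gap is called only where it is larger than 1.0 kcal/mol; the geometries come from B3LYP-D3(BJ)/def2-SVP for both kinds of energy, the harmonic frequencies from the same level; every barrier below is computed at B3LYP-D3(BJ)/def2-SVP in the gas phase; the two barriers have the same kind of zero: the separated molecules; for the free energies every molecule counts as an ideal gas at 1 atm and 298.15 K; the free energy, unlike the electronic energy, counts that two separate molecules give up free motion to reach one saddle point.

In electronic energy the barrier is 10.0 kcal/mol for the cyclopropyl member and 9.2 kcal/mol for the propyl member: the two lie 0.8 kcal/mol apart, too close to call.

The cyclopropyl member comes to a barrier of 26.5 kcal/mol in free energy, the propyl member to one of 25.3 kcal/mol; the propyl member's is the lower by 1.2 kcal/mol.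

With the change of the kind of energy the cyclopropyl member's barrier moves by +16.5 kcal/mol and the propyl member's by +16.1 kcal/mol; the gap between the two, counted as the propyl member's barrier less the cyclopropyl member's, changes from -0.8 kcal/mol to -1.2 kcal/mol, by 0.4 kcal/mol.

Across 319 counted pairs of 277 reactions in this class, 15.9 kcal/mol is the median size of a barrier's move and 0.6 kcal/mol that of a gap's; eight of ten gaps move by 1.1 kcal/mol or less; of the 193 pairs whose gap is called in electronic energy, the order in free energy is the same in 157, the reverse in none and too close to call in 36; the class's count takes in this pair too.

Should a further pair of this class come up, take the gap in electronic energy as the estimate of the gap in free energy, usually to within 1.1 kcal/mol; the barriers themselves move at least twice as far: 15.9 kcal/mol in the median against 0.6 kcal/mol; none of these numbers says how accurate the harmonic treatment is.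

The gap of this pair moves by 0.4 kcal/mol, which lies within the 1.1 kcal/mol that covers eight cases of ten; too close to call in electronic energy, the pair's order is called in free energy: the propyl member has the lower barrier.

How often such an estimate holds was counted on some computed cases of the class; for further cases it may hold less often.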